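`C/[CH:3]=[CH:8]/[CH:2]=[CH2:9].O=[N+]([O-])[C:6]#[C:1]C(F)(F)F>>C[C@@H:3]1[CH:8]=[CH:2][CH2:9][C:6]([N+](=O)[O-])=[C:1]1C(F)(F)F`

`Br/[CH:3]=[CH:8]/[CH:2]=[CH2:9].O=[N+]([O-])[C:6]#[C:1]C(F)(F)F>>O=[N+]([O-])[C:6]1=[C:1](C(F)(F)F)[C@H:3](Br)[CH:8]=[CH:2][CH2:9]1`

Read from left to right, both reactions drawn here are of one class: each is a Diels-Alder reaction with an alkyne as the dienophile.

What stays the same in both: the alkyne, with a nitro group on C6 and a trifluoromethyl group on C1, and a diene chain of four carbons, C9, C2, C8 and C3, drawn with double bonds at C9-C2 and C8-C3. C9 is a bare methylene end. The bond changes are the same for the methyl member and the bromo member, and I write them down once. Two bonds form: C9-C6 and C3-C1. No bond breaks. C9-C2 drops to a single bond, C8-C3 drops to a single bond, C2-C8 rises to a double bond, and C6-C1 drops from a triple to a double bond. The one thing changed is the group on C3: a methyl group in the methyl member, a bromine atom in the bromo member. Note the position: it sits directly on a diene end, an atom that gains a bond. Products: each is a cyclohexadiene, a six-membered carbon ring whose atoms run C3, C8, C2, C9, C6, C1. C9 is now a ring methylene between C2 and C6. C3 is a ring stereocentre holding its methyl group or bromine atom and one hydrogen, right beside C1.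

At 1.0 kcal/mol or less a gap counts as too close to call; both levels use one set of geometries, optimised at B3LYP-D3(BJ)/def2-SVP; electronic energy and the gas phase apply to every barrier here; the two barriers have the same kind of zero: the separated molecules.

At B3LYP-D3(BJ)/def2-SVP the calculation gives 2.7 kcal/mol for the methyl member and 5.7 kcal/mol for the bromo member, a gap of 3.0 kcal/mol with the methyl member as the lower.

The methyl member's barrier stands at 8.5 kcal/mol and the bromo member's at 11.6 kcal/mol at ωB97M-V/def2-TZVP; between the two lies a gap of 3.1 kcal/mol, the methyl member being the lower.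

The methyl member's barrier moves by +5.8 kcal/mol from B3LYP-D3(BJ)/def2-SVP to ωB97M-V/def2-TZVP, the bromo member's by +5.9 kcal/mol; the bromo member's barrier less the methyl member's makes a gap of +3.0 kcal/mol before the change and of +3.1 kcal/mol after, a move of 0.1 kcal/mol.

With 215 pairs of 239 reactions of this class counted, by size, the median move is 5.9 kcal/mol for a barrier and 0.5 kcal/mol for a gap, and eight gaps of ten move by 1.0 kcal/mol or less; 138 of the pairs have a gap that is called at B3LYP-D3(BJ)/def2-SVP: at ωB97M-V/def2-TZVP the order is kept in 113 of these, turned round in 1 and too close to call in 24; this pair is among those counted.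

Should a further pair of this class come up, carry the gap over from B3LYP-D3(BJ)/def2-SVP to ωB97M-V/def2-TZVP unchanged and allow 1.0 kcal/mol, which covers eight cases of ten; a single barrier is another matter: its median move, 5.9 kcal/mol, is at least twice the gap's, 0.5 kcal/mol; none of these numbers says how accurate either level is.

For this pair the gap's move is 0.1 kcal/mol: within the 1.0 kcal/mol that covers eight cases of ten; the methyl member has the lower barrier at B3LYP-D3(BJ)/def2-SVP and at ωB97M-V/def2-TZVP alike: the order holds.

How often such an estimate holds was counted on some computed cases of the class; for further cases it may hold less often.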